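`C[C:5]1=[CH:7][S:2][C@@H:4]1Br`

We stand at the board and begin with what sits on each ring atom. The reactant holds a ring of four atoms, and one of those atoms is sulfur. C4 carries the bromine and one hydrogen, and it is bonded to S2 and C5. C5 carries the methyl group and is joined by a double bond to C7. C7 carries one hydrogen and is bonded to S2, which has no other substituent.

This is the step we want to follow: `C[C:5]1=[CH:7][S:2][C@@H:4]1Br>>C/[C:5]([CH:7]=[S:2])=[CH:4]\Br`. The step drawn here, read from left to right, is a four-electron ring opening of a 2H-thiete. On the right of the arrow the ring is gone, and a chain runs from the bromine-bearing C4 through C5 and C7 to S2. We will want bond orders along the way, and here bond orders are Wiberg bond orders in the IAO basis and charges are IAO charges.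

Setting the two sides against each other, we read that S2-C4 breaks. S2-C7 rises to a double bond, C5-C4 rises to a double bond, and C7-C5 drops to a single bond. S2, C4, C5 and C7 each stand in two of these bonds. The bonds to the bromine and to the methyl group are drawn alike on both sides. S2-C4 is the bond we keep our eyes on along the path.

Now we need energies. The setting, unless another is named: electronic energy, B3LYP-D3(BJ)/def2-SVP, the gas phase, with a barrier measured from the minimum at the reactant end of the path. We put a finger on S2-C4: once 2% of the stretch of the path in which the bonds change lies behind, the electronic energy at B3LYP-D3(BJ)/def2-SVP in the gas phase has come to 8.1 kcal/mol above the minimum at the reactant end of the path; S2-C4 measures 1.98 Å (bond order 0.93).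

Where does the transition state lie? The transition state is reached at 57% of the stretch of the path in which the bonds change. How high is that point? The calculation gives a barrier that comes to 19.6 kcal/mol in electronic energy above the minimum at the reactant end of the path at B3LYP-D3(BJ)/def2-SVP in the gas phase. Beside it stands a barrier that comes to 26.6 kcal/mol in electronic energy above the minimum at the reactant end of the path at ωB97M-V/def2-TZVP//B3LYP-D3(BJ)/def2-SVP in the gas phase. How far has the bond change come at that point? Judged by how far the bond change has come at the transition state, 50% (under 40% early, over 60% late), the transition state is central; the per cent of the stretch says where it lies on the way, which is another measure. And S2-C4 on its own? S2-C4 has made half of its change by 57% of the stretch of the path in which the bonds change.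

Beyond the transition state we read S2-C4 again: once 96% of the stretch of the path in which the bonds change lies behind, the electronic energy at B3LYP-D3(BJ)/def2-SVP in the gas phase has come to 11.4 kcal/mol above the minimum at the reactant end of the path; S2-C4 measures 2.76 Å (bond order 0.19). The point at 96% of that stretch is not the path's end: its energy stands 17.9 kcal/mol above the minimum at the product end of the path. The step comes out with a reaction energy of -6.5 kcal/mol in electronic energy between the minima at the two ends of the path at B3LYP-D3(BJ)/def2-SVP in the gas phase.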